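What sits on the reacting atoms, and what can be said before any calculation? The reaction as drawn is `C[N+:9]([B-:8](F)(F)[CH2:2][C:4](C(F)(F)F)=[CH2:3])=[CH2:5]>>C[N:9]([B:8](F)F)[CH2:5][CH2:3][C:4](C(F)(F)F)=[CH2:2]`. B8 carries two fluorines and the formal negative charge. Its neighbour N9 carries a methyl group and the formal positive charge, and N9 is double-bonded to the methylene carbon C5. On the other side of boron stands the methylene carbon C2, joined to C4. C4 holds the trifluoromethyl group and a double bond to the methylene end C3.

The drawing demands one new bond and the loss of one old bond: C3-C5 forms and C2-B8 breaks. C4-C2 rises to a double bond, while C3-C4 and N9-C5 each drop to a single bond. B8, N9, C5, C3, C4 and C2 make up a ring of six atoms at the transition state.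

So where is the fork? It lies in the shape of that ring and in no bond. Both paths leave from the one reactant, `C=C(C[B-](F)(F)[N+](=C)C)C(F)(F)F`, and reach the one product, `C=C(CCN(C)B(F)F)C(F)(F)F`. They go by two names: the allyl shift over the boat, where the six atoms lie roughly as in the boat form of cyclohexane, and the allyl shift over the chair, where they lie roughly as in its chair form. The drawing holds no energy, and three things remain open. How far have the bonds come at each saddle point? How high is each barrier? In what do the two saddle points differ?

What measure of bond change is in use? By bond order is meant the Wiberg bond order in the IAO basis, at B3LYP-D3(BJ)/def2-SVP.

Take the boat first. The optimised saddle point has 2.17 Å for C3-C5 and 1.95 Å for C2-B8 at the transition state of the allyl shift over the boat path. Distances alone leave the progress of the bonds open. On average the two forming and breaking bonds stand at 42% of their change in bond order.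

Now the chair, asked the same way. Its computed saddle point has 2.12 Å for C3-C5 and 1.83 Å for C2-B8 at the transition state of the allyl shift over the chair path. And the progress? On average the two forming and breaking bonds stand at 38% of their change in bond order.

An energy means nothing until its convention is stated: unless something else is named, barriers are counted from the reactant at its lowest located minimum and given in electronic energy, in the gas phase, at ωB97M-V/def2-TZVP//B3LYP-D3(BJ)/def2-SVP. With that zero shared, what does each path come to? Going from the allyl shift over the chair path to the allyl shift over the boat path raises the barrier in electronic energy above the reactant at its lowest located minimum at ωB97M-V/def2-TZVP//B3LYP-D3(BJ)/def2-SVP in the gas phase by 7.5 kcal/mol, from 13.6 kcal/mol to 21.1 kcal/mol. What verdict do these barriers allow? The allyl shift over the chair path is favoured over the allyl shift over the boat path, of the paths computed.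

A verdict still leaves the third question open, so take the two drawn bonds in turn. C3-C5 at the transition state of the allyl shift over the boat path, 2.17 Å, is longer than that bond at the transition state of the allyl shift over the chair path, 2.12 Å, and C2-B8 at the transition state of the allyl shift over the chair path, 1.83 Å, is shorter than that bond at the transition state of the allyl shift over the boat path, 1.95 Å. Does the mean progress separate the two? The mean share of their change in bond order that the two forming and breaking bonds have made at the transition state of the allyl shift over the chair path, 38%, and that at the transition state of the allyl shift over the boat path, 42%, are about the same. Do the two bonds keep pace with each other? The synchronicity at the transition state of the allyl shift over the chair path, 0.89, is smaller than that at the transition state of the allyl shift over the boat path, 0.96, and C2-B8 and C3-C5 are about equally far along at the transition state of the allyl shift over the boat path. Where does each saddle point stand on its path? The transition state of the allyl shift over the chair path is early, and the transition state of the allyl shift over the boat path is central.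

What of the overall energy change from reactant to product? The reaction energy in electronic energy between the reactant and the product, each at its lowest located minimum at ωB97M-V/def2-TZVP//B3LYP-D3(BJ)/def2-SVP in the gas phase on the allyl shift over the chair path, -22.1 kcal/mol, and that on the allyl shift over the boat path, -21.9 kcal/mol, are about the same. And the method behind the geometries? The barrier in electronic energy above the reactant at its lowest located minimum at B3LYP-D3(BJ)/def2-SVP in the gas phase on the allyl shift over the chair path, 9.4 kcal/mol, is lower than that on the allyl shift over the boat path, 16.3 kcal/mol.

Does the barrier go along with the C2-B8 distance at the transition state? In this pair the lower barrier in electronic energy above the reactant at its lowest located minimum at ωB97M-V/def2-TZVP//B3LYP-D3(BJ)/def2-SVP in the gas phase goes with the shorter C2-B8 distance at the transition state.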